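`C[c:9]1c(=O)o[cH:7][cH:6][cH:3]1.CS[C:5]#[CH:1]`

A methyl group sits on C9 and a methylthio group on C5 in the reaction as drawn, `C[c:9]1c(=O)o[cH:7][cH:6][cH:3]1.CS[C:5]#[CH:1]>>CS[C:5]1=[CH:1][C@@H:7]2OC(=O)[C@@:9]1(C)[CH:3]=[CH:6]2`. As drawn, from left to right, this step is a Diels-Alder reaction of a 2-pyrone with an alkyne.

What surrounds the reacting carbons of the ring? In `C[c:9]1[cH:3][cH:6][cH:7]oc1=O` the six-membered ring holds five carbons and one oxygen. C9 carries the methyl group and is bonded to the carbonyl carbon of the ester unit; C7 carries a hydrogen and is bonded to the ring oxygen. So the two ends of the reacting chain C9, C3, C6, C7 are the two ring atoms that flank the ester unit. C3 and C6 each carry a hydrogen.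

What does the other molecule bring? `[CH:1]#[C:5]SC` is a terminal alkyne: C5 carries the sulfur of the methylthio group, and C1 carries a hydrogen.

Which bonds change? Two bonds form, C9-C5 and C7-C1, and none breaks. The methyl-bearing carbon thus joins the sulfur-bearing carbon, and the carbon next to the ring oxygen joins the terminal carbon. The triple bond C5-C1 becomes a double bond. Within the ring, C9-C3 and C6-C7 each drop to a single bond, and C3-C6 rises to a double bond.

What is new in the product? `CS[C:5]1=[CH:1][C@H:7]2[CH:6]=[CH:3][C@:9]1(C)C(=O)O2` holds a new six-membered carbon ring, and the ester unit now spans it as a bridge. C9 bears no hydrogen: its four neighbours are the methyl carbon, the carbonyl carbon, C3 and C5. C7 now bears its hydrogen, the oxygen, C6 and C1. C5 and C1 keep their sulfur and hydrogen across the C5-C1 double bond.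

On geometries from B3LYP-D3(BJ)/def2-SVP throughout: electronic energies in the gas phase, with barriers from the separated molecules. 15.2 kcal/mol at B3LYP-D3(BJ)/def2-SVP, 19.2 kcal/mol at B3LYP-D3(BJ)/def2-TZVP: this step's barrier moves by +4.0 kcal/mol between the two. In its class, 77 steps computed alike, the same change comes to +3.7 kcal/mol in the median and to between +3.1 kcal/mol and +4.6 kcal/mol in eight of ten: this step lies inside that span. In eight of ten or more of these steps the class's median, added to the barrier at B3LYP-D3(BJ)/def2-SVP, gave the barrier at B3LYP-D3(BJ)/def2-TZVP to within 0.9 kcal/mol: on a next step of the class computed alike allow for that much. For this step the sum is 18.9 kcal/mol and the barrier at B3LYP-D3(BJ)/def2-TZVP 19.2 kcal/mol: 0.3 kcal/mol apart, within the allowance; without the median added the miss is 4.0 kcal/mol; this step is itself among the 77 steps counted.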